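In `Fc1ccccc1[C:8](=[CH2:10])/[CH:7]=[CH:11]\[CH:6]=[CH:1]/[CH3:3]>>Fc1ccccc1/[C:8]([CH3:10])=[CH:7]/[CH:11]=[CH:6]\[CH:1]=[CH2:3]`, the bond to be made is H3-C10 and the bond to be broken is H3-C3. The step drawn here, read from left to right, is a [1,7]-sigmatropic hydrogen shift. The reactant `[CH2:10]=[C:8](/[CH:7]=[CH:11]\[CH:6]=[CH:1]/[CH3:3])c1ccccc1F` is an open-chain triene that carries a fluorophenyl group. Its chain has seven carbons, in the sequence C10, C8, C7, C11, C6, C1, C3, and its three double bonds are C8-C10, C11-C7 and C1-C6. C10 is a terminal methylene carbon with two hydrogens. C3 is a methyl carbon, and H3 is one of its three hydrogens. C1, C6, C11 and C7 each bear one hydrogen. C8 bears none: it holds the fluorophenyl group, a six-membered benzene ring with fluorine on the ring carbon next to the one bonded to C8. As drawn, C11-C7 and C1-C6 are both cis double bonds: C8 and C6 lie on the same side of C11-C7, and C11 and C3 on the same side of C1-C6. H3 passes from C3 to C10, the opposite end of the chain, with five carbons between them. C3-C1, C6-C11 and C7-C8 each rise to a double bond. C1-C6, C11-C7 and C8-C10 each drop to a single bond. In the product `[CH2:3]=[CH:1]/[CH:6]=[CH:11]\[CH:7]=[C:8](/[CH3:10])c1ccccc1F`, C3 is a terminal methylene carbon and C10 is a methyl carbon on C8, which bears the fluorophenyl group trans to C11 across C7-C8, and C6-C11 is drawn cis. Gas phase, electronic energies, barriers from the reactant at its lowest located minimum; the geometries come from B3LYP-D3(BJ)/def2-SVP. Between B3LYP-D3(BJ)/def2-SVP and ωB97M-V/def2-TZVP this step's barrier moves by +6.3 kcal/mol: from 19.5 kcal/mol to 25.8 kcal/mol. For that change the class's median is +6.5 kcal/mol over 151 steps computed alike; eight of ten lie between +5.7 kcal/mol and +7.3 kcal/mol; this step lies inside that span. A next step of this class computed alike: its barrier at B3LYP-D3(BJ)/def2-SVP plus the class's median, give or take 0.8 kcal/mol, is what to expect at ωB97M-V/def2-TZVP: it held in eight of ten or more of these steps. Tried on this step: 26.0 kcal/mol expected, 25.8 kcal/mol found at ωB97M-V/def2-TZVP: off by 0.2 kcal/mol, inside the allowance.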